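`FC(F)(F)[C:6]([CH:1]=[CH2:3])=[CH2:9].CN(C)C(=O)C[CH:2]=[O:5]`

If the methyl group on C6 of the diene is replaced by a trifluoromethyl group, what happens to the barrier of its ring closure with the aldehyde?

Good question, and we can begin with what the drawing shows. Here is the trifluoromethyl member: `FC(F)(F)[C:6]([CH:1]=[CH2:3])=[CH2:9].CN(C)C(=O)C[CH:2]=[O:5]>>CN(C)C(=O)C[C@@H:2]1[CH2:9][C:6](C(F)(F)F)=[CH:1][CH2:3][O:5]1`. The four carbons of the diene run C9, C6, C1, C3, and the aldehyde offers C2 and O5. Two bonds form, C9-C2 and C3-O5. The product has a ring of six atoms: O5, C2, C9, C6, C1 and C3. The varied group stands on C6. C6 takes part in neither new bond, and it is bonded directly to C9, one end of C9-C2. The methyl member carries a methyl group there, as in `C=CC(=C)C`. The aldehyde `CN(C)C(=O)C[CH:2]=[O:5]` is the same in both, and its dimethylamide group is joined through one methylene carbon to C2.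

From the structures, a forecaster expected the diene to give electrons and the carbonyl to accept them. The forecaster reasoned that the methyl group would push density onto C9, the carbon that must attack C2. It argued that the trifluoromethyl group would drain density from the diene and from C9 in particular. The forecaster concluded that the methyl member would have the lower barrier, and it guessed a definite size for the gap.

The setting, unless another is named: electronic energy, ωB97M-V/def2-TZVP//B3LYP-D3(BJ)/def2-SVP, the gas phase, with a barrier measured from the separated molecules. Take the order of the two barriers. The blind forecast that the methyl member would have the lower barrier does not hold: the barrier in electronic energy above the separated molecules at ωB97M-V/def2-TZVP//B3LYP-D3(BJ)/def2-SVP in the gas phase for the methyl member, 24.1 kcal/mol, is higher than that for the trifluoromethyl member, 21.7 kcal/mol. As for the size of the gap, the blind forecast of 4.0 kcal/mol for the gap by which the methyl member would lie below the other, both barriers taken in electronic energy above the separated molecules at ωB97M-V/def2-TZVP//B3LYP-D3(BJ)/def2-SVP in the gas phase, came out 6.4 kcal/mol too large. Side by side, the barrier in electronic energy above the separated molecules at ωB97M-V/def2-TZVP//B3LYP-D3(BJ)/def2-SVP in the gas phase of the trifluoromethyl member lies 2.4 kcal/mol below that of the methyl member.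

Now look at each transition state. In both members the reacting atoms form a ring of six atoms, endo in shape. The transition state is central in both members. The group stands on C6, next to C9. The next bond to ask about is C9-C2. In the optimised geometries, C9-C2 at the transition state of the trifluoromethyl member, 2.06 Å, is longer than that bond at the transition state of the methyl member, 2.01 Å. For how far each bond has come, the bond orders are of Wiberg's kind, in the IAO basis, at B3LYP-D3(BJ)/def2-SVP. The share of its change in bond order that C9-C2 has made at the transition state of the methyl member, 49%, and that at the transition state of the trifluoromethyl member, 46%, are about the same.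

The other new bond lies at the opposite end of the diene. Moving to C3-O5, C3-O5 at the transition state of the trifluoromethyl member, 1.98 Å, is shorter than that bond at the transition state of the methyl member, 2.10 Å. The share of its change in bond order that C3-O5 has made at the transition state of the methyl member, 32%, is smaller than that at the transition state of the trifluoromethyl member, 40%. At the transition state of the methyl member, C3-O5 is less advanced than C9-C2.

The step ends in the ring drawn for the trifluoromethyl member as `CN(C)C(=O)C[C@@H]1CC(C(F)(F)F)=CCO1`. At the end of the path, the reaction energy in electronic energy between the separate, relaxed molecules of the two sides at ωB97M-V/def2-TZVP//B3LYP-D3(BJ)/def2-SVP in the gas phase for the methyl member, -29.0 kcal/mol, is higher than that for the trifluoromethyl member, -32.2 kcal/mol. The barrier in electronic energy above the separated molecules at B3LYP-D3(BJ)/def2-SVP in the gas phase for the methyl member, 18.4 kcal/mol, is higher than that for the trifluoromethyl member, 15.2 kcal/mol.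

How does the barrier go with the C3-O5 distance at the transition state in this pair?

In this pair the lower barrier in electronic energy above the separated molecules at ωB97M-V/def2-TZVP//B3LYP-D3(BJ)/def2-SVP in the gas phase goes with the shorter C3-O5 distance at the transition state.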